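How far does the barrier of this step depend on the level of theory?

Let us read the bonds off the step as drawn, `O[CH:3]=[O:8].C/[CH:9]=[N:7]/[CH2:5]C>>C[CH:9](/[N:7]=[CH:5]\C)[CH:3](O)[OH:8]`: C3-C9 and O8-H5 form, and C5-H5 breaks. Take the two molecules one at a time. In `[O:8]=[CH:3]O`, C3 carries a hydroxyl group, a hydrogen and the doubly bonded O8. In `C/[CH:9]=[N:7]/[CH2:5]C`, C9 carries a methyl group and is doubly bonded to N7. N7 is singly bonded to C5, and C5 carries a methyl group and two hydrogens, one of them H5.

Now look at the product side. C9-N7 drops to a single bond, C5-N7 rises to a double bond, and C3-O8 drops to a single bond. C3 ends up with two hydroxyl groups, and one of them holds H5, the hydrogen taken from C5. At the saddle point the reacting atoms C3, C9, N7, C5, H5 and O8 form a ring of six atoms.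

The saddle point and the minima on both sides were optimised at B3LYP-D3(BJ)/def2-SVP in the gas phase, and every other level here is a single point on those structures. Your question then has two parts. What does each change of level do to this barrier? And how high is the barrier at each level?

For what comes, energies are given in electronic energy at B3LYP-D3(BJ)/def2-SVP in the gas phase, unless something else is named, and a barrier is counted from the separated molecules. Begin with the level that shares its basis set with the geometry's own level: in electronic energy in the gas phase, the change from B3LYP-D3(BJ)/def2-SVP to B3LYP/def2-SVP//B3LYP-D3(BJ)/def2-SVP raises the barrier, counted from the separated molecules, by 6.4 kcal/mol. A second functional with a second basis set comes next: in electronic energy in the gas phase, the change from B3LYP-D3(BJ)/def2-SVP to M06-2X/def2-TZVP//B3LYP-D3(BJ)/def2-SVP raises the barrier, counted from the separated molecules, by 5.0 kcal/mol. The third level keeps that second basis set under a further functional: in electronic energy in the gas phase, the change from B3LYP-D3(BJ)/def2-SVP to ωB97M-V/def2-TZVP//B3LYP-D3(BJ)/def2-SVP raises the barrier, counted from the separated molecules, by 8.0 kcal/mol.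

Now for the heights themselves, in the same order of levels and headed by the geometry's own. In the calculation, keeping the structures of the saddle point and of the minima on both sides as B3LYP-D3(BJ)/def2-SVP gave them, the barrier in electronic energy above the separated molecules in the gas phase is 39.8 kcal/mol at B3LYP-D3(BJ)/def2-SVP, 46.2 kcal/mol at B3LYP/def2-SVP, 44.8 kcal/mol at M06-2X/def2-TZVP and 47.8 kcal/mol at ωB97M-V/def2-TZVP.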